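What does it cost to carry an azide group from one end of an allyl frame to the other, and what does the molecule look like at the top of that pass?

Start with the drawing: `COC(=O)C[C:5](CC(=O)OC)=[CH:2][CH2:6][N:8]=[N+:7]=[N-:9]>>COC(=O)C[C:5](CC(=O)OC)([CH:2]=[CH2:6])[N:9]=[N+:7]=[N-:8]`.

As drawn, from left to right, this step is a [3,3]-sigmatropic shift of an allylic azide (Winstein rearrangement).

Now read the structures with me. On the left, N8 is bonded to C6, a methylene carbon. C6 is bonded to C2, and C2 is joined by a double bond to C5. C5 carries two identical arms, each a methylene group attached to a methyl ester group, and it bears no hydrogen. On the right, C5 holds the azide through N9, and C2 and C6 form a vinyl group at the same carbon.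

What has to happen? N9-C5 forms and N8-C6 breaks. In the carbon frame, C2-C5 drops to a single bond and C6-C2 rises to a double bond. The azide chain is drawn the same way on both sides, with N7 in the middle and a double bond to each neighbour, yet the nitrogen attached to carbon has changed from N8 to N9.

So you have two ends to watch. How long are those two bonds at the saddle point? The optimised structure has N9-C5 at 2.15 Å and N8-C6 at 2.13 Å at the transition state.

By bond order is meant the Wiberg bond order in the IAO basis, by charge the IAO charge, at B3LYP-D3(BJ)/def2-SVP.

How far has each bond come? You find N9-C5 with a bond order of 0.32 at the transition state and N8-C6 with a bond order of 0.35. Put as progress, N9-C5 stands at 35% of its change in bond order, and N8-C6 stands at 63% of its change in bond order. At the transition state, N8-C6 is further along than N9-C5.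

And the atoms in between? The carbon frame has C6-C2 with a bond order of 1.49 at the transition state and C2-C5 with a bond order of 1.41, while the azide chain has N7-N9 with a bond order of 1.90 and N8-N7 with a bond order of 1.91.

Where does this point lie between the two ends? The two forming and breaking bonds have made 49% of their change in bond order on average, and this is a central transition state. Is there an intermediate stage to look for? Along the path the bonds change in one stage.

Does charge gather on the nitrogen that reaches C5? Set N9 with a charge of -0.20 e at the reactant end of the path beside N9 with a charge of -0.32 e at the transition state. For its partner, compare C5 with a charge of 0.04 e at the reactant end of the path with C5 with a charge of 0.13 e at the transition state.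

Now for the height of the pass. Before any energy, read every energy as enthalpy at ωB97M-V/def2-TZVP on geometries from B3LYP-D3(BJ)/def2-SVP in the gas phase unless the sentence names something else, and every barrier as measured from the reactant at its lowest located minimum. In the calculation, one set of structures, the saddle point and the minima on both sides as optimised at B3LYP-D3(BJ)/def2-SVP, gives a barrier in enthalpy above the reactant at its lowest located minimum in the gas phase of 23.2 kcal/mol at B3LYP-D3(BJ)/def2-SVP, 24.5 kcal/mol at M06-2X/6-311+G(d,p), 26.1 kcal/mol at PBE0-D3(BJ)/def2-SVP, 26.8 kcal/mol at ωB97X-D/def2-TZVP and 24.1 kcal/mol at ωB97M-V/def2-TZVP.

And where does the step end? You arrive at a -0.4 kcal/mol reaction energy at ωB97M-V/def2-TZVP//B3LYP-D3(BJ)/def2-SVP in the gas phase, in enthalpy, between the reactant and the product, each at its lowest located minimum.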